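We begin at the board with the groups around the reacting atoms in `CC(C)C[C:3]1=[CH:4][S:8][C:9](C)(C)[CH:1]=[CH:6]1>>CC(C)C/[C:3]([CH:4]=[S:8])=[CH:6]/[CH:1]=[C:9](C)C`. C9 is the saturated ring carbon. It carries two methyl groups and is bonded to S8 on one side and to C1 on the other. C4 sits next to S8 and bears a hydrogen. Its neighbour C3 bears the isobutyl group, and C6 and C1 each bear a hydrogen. The ring as drawn has six atoms, one of them sulfur. Its double bonds are C3-C4 and C1-C6.

Now we compare the two sides of the arrow. S8-C9 breaks. S8-C4 rises to a double bond, C9-C1 rises to a double bond and C6-C3 rises to a double bond. C3-C4 drops to a single bond, and so does C1-C6. On the open-chain side, C4 is the thiocarbonyl carbon with its hydrogen, C3 keeps the isobutyl group, and C9 keeps both methyl groups at the end of the chain. The step drawn here, read from left to right, is a six-electron ring opening of a 2H-thiopyran, in which the bond from sulfur to the saturated ring carbon breaks, to an open-chain thiocarbonyl compound with a cis middle double bond.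

The forecaster pictured a cyclic shift of the electrons around the ring. It expected a path in a single stage through one ring-shaped transition state. The forecaster reasoned that the two methyl groups would weaken the sulfur-carbon bond and lower the barrier. It argued that the thiocarbonyl group would be a poor pi bond, and it concluded that the open chain should lie above the ring in energy. It reasoned that a ring opening that climbs in energy should have a late transition state, displaced toward the open chain. The forecaster guessed a figure for the barrier from those opposing effects.

Now we walk the path from the ring end. What follows is electronic energy at B3LYP-D3(BJ)/def2-SVP in the gas phase, with each barrier counted from the minimum at the reactant end of the path, wherever nothing else is named. Bond orders are Wiberg bond orders in the IAO basis. We put our finger on S8-C9, the bond that breaks: at 5% of the stretch of the path in which the bonds change, the electronic energy at B3LYP-D3(BJ)/def2-SVP in the gas phase is 6.6 kcal/mol above the minimum at the reactant end of the path, with S8-C9 at 2.03 Å (bond order 0.88). By what point has this bond made half of its change? S8-C9 has made half of its change by 52% of the stretch of the path in which the bonds change. Where does the transition state lie? The transition state lies at 71% of that stretch. We read S8-C9 there again: at 71% of the stretch of the path in which the bonds change, the electronic energy at B3LYP-D3(BJ)/def2-SVP in the gas phase is 24.1 kcal/mol above the minimum at the reactant end of the path, with S8-C9 at 2.65 Å (bond order 0.27). At 71% of that stretch the path is not yet at its end: the energy there lies 4.4 kcal/mol above the minimum at the product end of the path. The step as drawn has a reaction energy of 19.7 kcal/mol at B3LYP-D3(BJ)/def2-SVP in the gas phase, in electronic energy, between the minima at the two ends of the path.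

How high is the barrier? The calculation gives a 32.2 kcal/mol barrier at ωB97M-V/def2-TZVP//B3LYP-D3(BJ)/def2-SVP in the gas phase, in electronic energy, above the minimum at the reactant end of the path. Next to that stands a 24.1 kcal/mol barrier at B3LYP-D3(BJ)/def2-SVP in the gas phase, in electronic energy, above the minimum at the reactant end of the path. The blind forecast of 29.0 kcal/mol for the barrier in electronic energy above the minimum at the reactant end of the path at B3LYP-D3(BJ)/def2-SVP in the gas phase turned out 4.9 kcal/mol too high. The blind forecast that the transition state would be late holds: judged by how far the bond change has come at the transition state, 75% (under 40% early, over 60% late), the transition state is late; the per cent of the stretch says where it lies on the way, which is another measure. Turning to the shape of the path, the blind forecast that the path would run in one stage holds: the path has a single stage.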